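`CC(=O)N(C)[C:9]1=[CH:2][C@@H:4]([B:8]2OCCO2)[CH:7]=[CH:6]1`

Start with the bonds: B8-C7 has to form and B8-C4 has to break. Here is the reaction as drawn, with its labels: `CC(=O)N(C)[C:9]1=[CH:2][C@@H:4]([B:8]2OCCO2)[CH:7]=[CH:6]1>>CC(=O)N(C)[C:9]1=[CH:6][C@H:7]([B:8]2OCCO2)[CH:4]=[CH:2]1`. What can you read off it? On the left, the ring holds five carbons: C9, C2, C4, C7 and C6. The boron stands on C4, the nitrogen stands on C9, and C4 and C7 are neighbours in that ring. Now look at the right side. C4-C2 rises to a double bond and C6-C9 rises to a double bond, while C7-C6 drops to a single bond and C9-C2 drops to a single bond. As drawn, from left to right, this step is a [1,5]-sigmatropic shift of a boryl group around a cyclopentadiene ring. The two sides of this step are mirror images of one molecule, which a drawing without stereo marks does not show: the step is degenerate.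

Where do the geometries come from? The saddle point and the minima on both sides were optimised at B3LYP-D3(BJ)/def2-SVP. The two other levels, B3LYP-D3(BJ)/6-31G(d) and M06-2X/def2-TZVP, are single points on those geometries. Two questions are open for you. How high is the saddle point above the reactant? And how far does that number differ from one level to the next? Here the level is B3LYP-D3(BJ)/def2-SVP in the gas phase, energies are told in electronic energy and a barrier is measured from the reactant at its lowest located minimum, save where something else is named.

Take the shifts before the barriers. Start with the level that differs from the geometry's own in its basis set alone. Set against B3LYP-D3(BJ)/def2-SVP, B3LYP-D3(BJ)/6-31G(d)//B3LYP-D3(BJ)/def2-SVP moves the barrier, counted from the reactant at its lowest located minimum, by 0.6 kcal/mol: the two values count as about the same; both barriers are in electronic energy in the gas phase. Then take the level that differs in both parts of its name. Set against B3LYP-D3(BJ)/def2-SVP, M06-2X/def2-TZVP//B3LYP-D3(BJ)/def2-SVP moves the barrier, counted from the reactant at its lowest located minimum, by 0.9 kcal/mol: the two values count as about the same; both barriers are in electronic energy in the gas phase.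

With both shifts in hand, what are the barriers themselves? Keep the same order of levels, with the geometry's own level in front. The barrier in electronic energy above the reactant at its lowest located minimum in the gas phase, always with the saddle point and the minima on both sides as optimised at B3LYP-D3(BJ)/def2-SVP, comes to 13.5 kcal/mol at B3LYP-D3(BJ)/def2-SVP, 14.1 kcal/mol at B3LYP-D3(BJ)/6-31G(d) and 12.6 kcal/mol at M06-2X/def2-TZVP.

One number remains for each level: how do the two ends of the step stand against each other? Starting from the geometry's own level, the calculation has a reaction energy of 0.0 kcal/mol between the reactant and the product, each at its lowest located minimum, in electronic energy at B3LYP-D3(BJ)/def2-SVP in the gas phase. Next comes a reaction energy of 0.0 kcal/mol between the reactant and the product, each at its lowest located minimum, in electronic energy at B3LYP-D3(BJ)/6-31G(d)//B3LYP-D3(BJ)/def2-SVP in the gas phase. The remaining level gives a reaction energy of 0.0 kcal/mol between the reactant and the product, each at its lowest located minimum, in electronic energy at M06-2X/def2-TZVP//B3LYP-D3(BJ)/def2-SVP in the gas phase.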